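Reacting atoms and their groups, as drawn in `COC(=O)[C:8](C#N)=[N+:4]=[N-:9].COC[CH:2]=[S:6]>>COC[C@@H:2]1[N:9]=[N:4][C@:8](C#N)(C(=O)OC)[S:6]1`: C8 bears a methyl ester group and a cyano group and is double-bonded to N4, the middle atom of the diazo unit, with N9 at its end. N4 carries the formal plus charge and N9 the formal minus charge. In the other molecule, C2 carries one hydrogen and a methoxymethyl group and is double-bonded to the sulfur S6. As drawn, from left to right, this step is a 1,3-dipolar cycloaddition of a diazo compound to a thiocarbonyl group. Two bonds form: C8-S6 joins the diazo carbon to the sulfur, and N9-C2 joins the terminal nitrogen to the thiocarbonyl carbon. C8-N4 drops to a single bond, and S6-C2 drops to a single bond. The product is a five-membered ring of C2, N9, N4, C8 and S6 with no formal charges. In it C8 bears S6, N4, the ester group and the cyano group, and C2 bears S6, N9, its hydrogen and the methoxymethyl group; both are stereocentres as drawn. Both barriers are electronic energies in the gas phase, counted from the separated molecules, on geometries from B3LYP-D3(BJ)/def2-SVP. This step's barrier is 6.6 kcal/mol at B3LYP-D3(BJ)/def2-SVP and 12.5 kcal/mol at ωB97M-V/def2-TZVP: it moves by +5.9 kcal/mol. Over 47 steps of the class, computed alike, that change has a median of +4.3 kcal/mol; its middle eight tenths run from +3.2 kcal/mol to +5.0 kcal/mol: this step lies over the upper end of that span. On a next step computed alike the B3LYP-D3(BJ)/def2-SVP barrier and the class's median together estimate the barrier that ωB97M-V/def2-TZVP would give, allowance 1.1 kcal/mol: no fewer than eight of ten counted steps lay within the allowance. The bare distance between this step's two barriers is 5.9 kcal/mol; the sum with the median is 10.9 kcal/mol, 1.6 kcal/mol the distance left: outside the allowance. This step does not belong to the 47 steps counted.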